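Which groups sit on or next to the reacting atoms in `CC(=O)O[C:2]1=[CH:5][C@@H:4](C)[O:1][C:8](=O)[CH2:6]1>>CC(=O)O[C:2](/[CH:5]=[CH:4]\C)=[CH2:6].O=[C:8]=[O:1]`? In the reactant, C2 carries an acetoxy group and C4 carries a methyl group and one hydrogen. C4 is also the one stereocentre of the molecule. C5 carries one hydrogen, C6 carries two, and C8 carries a doubly bonded oxygen that bears no label.

The step drawn here, read from left to right, is a retro-hetero-Diels-Alder loss of carbon dioxide from a 3,6-dihydro-2-pyranone to a diene.

How are these atoms joined? The ring of the reactant has six atoms: O1, C8, C6, C2, C5 and C4. O1 and C8 belong to the cyclic ester group, with C4 on the alkyl side of that ester. C6 stands between the carbonyl carbon C8 and the alkene carbon C2, and the one double bond of the ring joins C2 to C5. The acetoxy group on C2 lies outside the ring, and its atoms carry no labels.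

Which bonds are cut? Two bonds break, C6-C8 and C4-O1, and the ring opens at both.

What happens to the bonds that remain? C6-C2 rises to a double bond, and so does C5-C4. O1-C8 rises to a double bond as well. C2-C5 drops to a single bond.

What comes out? Two molecules do. C8 leaves with O1 and its carbonyl oxygen as carbon dioxide, `O=C=O`. The rest is the open-chain diene `[CH2:6]=[C:2](/[CH:5]=[CH:4]\C)OC(C)=O`: C6 is now a methylene end, C2 keeps the acetoxy group, and the methyl group on C4 is drawn cis to C2 across C5-C4.

Barriers from the reactant at its lowest located minimum, in electronic energy, in the gas phase, on geometries optimised at B3LYP-D3(BJ)/def2-SVP.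

Between B3LYP/def2-SVP and B3LYP-D3(BJ)/def2-SVP this step's barrier moves by -1.0 kcal/mol: from 42.0 kcal/mol to 41.0 kcal/mol.

In its class, 476 steps computed alike, the same change comes to -1.0 kcal/mol in the median and to between -1.7 kcal/mol and -0.1 kcal/mol in eight of ten: this step lies inside that span.

The barrier at B3LYP/def2-SVP with the class's median added came within 0.9 kcal/mol of the barrier at B3LYP-D3(BJ)/def2-SVP in eight of ten or more of these steps: allow for as much on a next step of the class.

Tried on this step: 41.0 kcal/mol expected, 41.0 kcal/mol found at B3LYP-D3(BJ)/def2-SVP: off by 0.0 kcal/mol, inside the allowance.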